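Let me read the step as drawn: `CO/[CH:8]=[CH:5]\[CH:1]=[CH2:3].CCOC(=O)[C:7]#[CH:4]>>CCOC(=O)[C:7]1=[CH:4][CH2:3][CH:1]=[CH:5][C@H:8]1OC`. The forecaster reasoned that the methoxy group on C8 and the ester group on C7 would form a favourable pairing of donor and acceptor. It reasoned that the donor would raise electron density most at the far end of the diene, at C3. It thought that C4 would be the more electrophilic alkyne carbon. The forecaster expected C3-C4 to be the more advanced of the two forming bonds. It argued that C8-C7 would lag and stay appreciably longer because it joined two substituted carbons. The forecaster reasoned that an alkyne would give somewhat longer forming bonds than an alkene. The forecaster reasoned that the push-pull pairing should lower the electronic part of the barrier. It expected the cost of bringing two molecules together to add to the free energy. The forecaster concluded that the transition state should be early, with both bonds still long compared with final single bonds and the diene only partly flattened.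

I leave that reasoning there and open the calculation. The step drawn here, read from left to right, is a Diels-Alder reaction with an alkyne as the dienophile. Turning an acyl group about its bond to the alkyne carbon can give more than one saddle point, and only one of them is given here, so its barrier is not shown to be the lowest; in a check of twelve reactions of ester and ketone alkynes (b3lyp-d3bj with def2-svp, three starts each, one group turned) two or three were found, the next about as high as the lowest on ten. Partner A is `[CH2:3]=[CH:1]/[CH:5]=[CH:8]\OC`, which bears C1, C3, C5 and C8, and partner B is `[CH:4]#[C:7]C(=O)OCC`, which bears C4 and C7.

I go back to the drawing to fix what must change. C3-C4 and C8-C7 are the two bonds that form. Six carbons close into a ring in the product. C1-C5 rises to a double bond. C3-C1 and C5-C8 drop to single bonds. C4-C7 is drawn triple on the left and double on the right.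

Now the geometry of the saddle point, one new bond at a time. I take C3-C4 now. The optimised structure has C3-C4 at 2.01 Å at the transition state. The forecast of 2.12 Å for C3-C4 came out 0.11 Å too long, which counts as a hit. Then C8-C7. The same structure has C8-C7 at 2.67 Å. The forecast of 2.52 Å for C8-C7 came out 0.15 Å too short, which counts as a hit. Where do these bonds end up? The ring in the product has C3-C4 at 1.49 Å at the product end of the path and C8-C7 at 1.51 Å.

By bond order is meant the Wiberg bond order in the IAO basis, by charge the IAO charge. How far has each new bond come? At the saddle point I find a C3-C4 bond order of 0.46 at the transition state and a C8-C7 bond order of 0.15. C3-C4 has covered 44% of the way to its product bond order, and C8-C7 has covered 15% of the way to its product bond order. I want the pair as a whole. On average the two forming bonds stand at 29% of their change in bond order. On the position of the saddle point along the path, the blind forecast that the transition state would be early holds: the saddle point is early. How many stages does the path have? Along the path the bonds change in one stage.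

Now the electrons. Partner A has given up 0.23 e of charge at the transition state, and partner B has taken up 0.23 e of charge at the transition state. Now the frontier orbitals of the two partners. The gap from the HOMO of partner B to the LUMO of partner A at B3LYP-D3(BJ)/def2-SVP, 7.2 eV, is larger than the gap from the HOMO of partner A to the LUMO of partner B at B3LYP-D3(BJ)/def2-SVP, 4.2 eV.

I need energies now. Here the level is B3LYP-D3(BJ)/def2-SVP in the gas phase, energies are told in free energy (low modes after Grimme, 1 atm) and a barrier is measured from the separated molecules, save where something else is named. What does the whole step deliver? The calculation assigns it a -47.8 kcal/mol reaction energy in free energy (low modes after Grimme, 1 atm) between the separate, relaxed molecules of the two sides at B3LYP-D3(BJ)/def2-SVP in the gas phase. What does it cost to bend both molecules into the shape of the saddle point, and what comes back from their contact? The 17.3 kcal/mol of electronic energy to distort partner A, the 13.0 kcal/mol of electronic energy to distort partner B and the electronic interaction energy of -20.0 kcal/mol between them add up to the barrier of 10.3 kcal/mol in electronic energy above the separated molecules at B3LYP-D3(BJ)/def2-SVP in the gas phase.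

Now free energy, on the same geometries, method by method. One method gives a barrier of 34.3 kcal/mol in free energy (low modes after Grimme, 1 atm) above the separated molecules at ωB97M-V/def2-TZVP//B3LYP-D3(BJ)/def2-SVP in the gas phase. A second gives a barrier of 34.5 kcal/mol in free energy (low modes after Grimme, 1 atm) above the separated molecules at ωB97X-D/def2-TZVP//B3LYP-D3(BJ)/def2-SVP in the gas phase. A third brings a barrier of 24.6 kcal/mol in free energy (low modes after Grimme, 1 atm) above the separated molecules at B3LYP-D3(BJ)/6-31G(d)//B3LYP-D3(BJ)/def2-SVP in the gas phase. The method of the geometries themselves gives a barrier of 25.7 kcal/mol in free energy (low modes after Grimme, 1 atm) above the separated molecules at B3LYP-D3(BJ)/def2-SVP in the gas phase. The blind forecast of 22.0 kcal/mol for the barrier in free energy (low modes after Grimme, 1 atm) above the separated molecules at B3LYP-D3(BJ)/def2-SVP in the gas phase came out 3.7 kcal/mol too low.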